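I start from the reaction as drawn, `COC[N:1]=[N+:2]=[N-:9].CCS(=O)(=O)[C:7]#[N:5]>>CCS(=O)(=O)[c:7]1[n:1](COC)[n:2][n:9][n:5]1`: N1-C7 forms and N9-N5 forms. Those are the two new bonds, and as drawn no bond breaks. I commit to that and build on it. N1, N2 and N9 are the three nitrogens of the azide chain. C7 and N5 are the two atoms of the cyano group, joined by a triple bond. N1 ends up on C7. N9 ends up on N5. The chain and the cyano group thus close on each other at both ends.

The product `CCS(=O)(=O)[c:7]1[n:5][n:9][n:2][n:1]1COC` carries a five-membered ring of four nitrogens and one carbon. I walk around it to be sure: C7, N1, N2, N9, N5, and back to C7. Good.

The partner `CCS(=O)(=O)[C:7]#[N:5]` is common to all members. An ethyl group sits on the sulfonyl sulfur, and that sulfur is bonded to C7. The sulfonyl group stays on C7 in the product.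

Now, what varies? Only the group on N1. I write the four azides out: `COC[N:1]=[N+:2]=[N-:9]`, `[N-:9]=[N+:2]=[N:1]c1ccc(F)cc1`, `[N-:9]=[N+:2]=[N:1]c1c(F)c(F)c(F)c(F)c1F` and `[N-:9]=[N+:2]=[N:1]c1ccc(Cl)cc1`. The methoxymethyl member has a methylene carbon on N1, and that carbon bears an oxygen with a methyl group on it. In the 4-fluorophenyl, pentafluorophenyl and 4-chlorophenyl members the group is a six-membered carbon ring. In those three, a ring carbon is bonded directly to N1. The 4-fluorophenyl and 4-chlorophenyl members make a pair: one halogen each, on the ring carbon opposite the one that holds N1. The pentafluorophenyl member has fluorine on all five remaining ring carbons, and two of those carbons stand right next to the one that holds N1.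

That gives me three groups as drawn: an open chain, a pair of rings with one halogen, and a ring with five fluorines. The varied group touches N1 directly, and N1 is one of the atoms that takes a new bond. The other new bond, N9-N5, lies at the opposite end of the chain from that group.

So the questions are clear to me. How high is the climb to the transition state in each member? Does the open chain stand apart from the three rings? Does the pair with one halogen stand side by side? I leave those open until I have the energies.

I need a convention for them now. The setting, unless another is named: electronic energy, ωB97M-V/def2-TZVP//B3LYP-D3(BJ)/def2-SVP, the gas phase, with a barrier measured from the separated molecules. The calculation lines the four members up in rising order of the barrier in electronic energy above the separated molecules at ωB97M-V/def2-TZVP//B3LYP-D3(BJ)/def2-SVP in the gas phase: the methoxymethyl member, 14.1 kcal/mol; the pentafluorophenyl member, 15.8 kcal/mol; the 4-fluorophenyl member, 17.0 kcal/mol, and the 4-chlorophenyl member, 17.4 kcal/mol, about the same. The series spans a range of 3.3 kcal/mol between the lowest and the highest value of the barrier in electronic energy above the separated molecules at ωB97M-V/def2-TZVP//B3LYP-D3(BJ)/def2-SVP in the gas phase in the series.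

I have the barriers. Now I look for a second quantity, one at a time. I begin with the reaction energy, taken between the two sides of the drawn reaction. In rising order of the reaction energy in electronic energy between the separate, relaxed molecules of the two sides at ωB97M-V/def2-TZVP//B3LYP-D3(BJ)/def2-SVP in the gas phase: the methoxymethyl member, -39.3 kcal/mol; the 4-fluorophenyl member, -37.9 kcal/mol, and the 4-chlorophenyl member, -37.3 kcal/mol, about the same; the pentafluorophenyl member, -36.2 kcal/mol. Does the reaction energy go along with the barrier here? Among the four members, in three of the five pairs that differ in both, the lower barrier in electronic energy above the separated molecules at ωB97M-V/def2-TZVP//B3LYP-D3(BJ)/def2-SVP in the gas phase goes with the lower reaction energy between the separate, relaxed molecules of the two sides, in the other two with the higher: the two do not go one way together.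

I turn now to the transition state itself. I need to pin down my terms for it. By bond order is meant the Wiberg bond order in the IAO basis, by charge the IAO charge, at B3LYP-D3(BJ)/def2-SVP. Where on the path does each member reach its saddle point? The transition state is early in all four members.

That is one statement for the whole series. I want the two new bonds separately, and I go through the azides in the order I wrote them. How far has each new bond come in the open-chain azide? N1-C7 stands at 35% of its change in bond order at the transition state of the methoxymethyl member, and N9-N5 stands at 19% of its change in bond order. Now the rings. N1-C7 stands at 34% of its change in bond order at the transition state of the 4-fluorophenyl member, and N9-N5 stands at 22% of its change in bond order. The ring with five fluorines comes next. N1-C7 stands at 35% of its change in bond order at the transition state of the pentafluorophenyl member, and N9-N5 stands at 21% of its change in bond order. One azide remains, the second of the pair. N1-C7 stands at 34% of its change in bond order at the transition state of the 4-chlorophenyl member, and N9-N5 stands at 22% of its change in bond order.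

One quantity remains: charge. Does the group on N1 change the charge at N1 itself? Does it change the charge at the opposite end of the chain, or at the cyano group? I begin with N1, the atom that holds the varied group. In rising order of the charge on N1 at the transition state: the methoxymethyl member, -0.18 e; the 4-chlorophenyl member, -0.14 e, and the 4-fluorophenyl member, -0.14 e, and the pentafluorophenyl member, -0.14 e, about the same.

The other reacting atoms come next: N9 at the end of the chain, then C7 and N5 of the cyano group. I keep each member's three atoms together. I write down N9 with a charge of -0.06 e at the transition state of the methoxymethyl member, C7 with a charge of -0.13 e and N5 with a charge of -0.30 e. I add N9 with a charge of -0.05 e at the transition state of the 4-fluorophenyl member, C7 with a charge of -0.13 e and N5 with a charge of -0.28 e. Beside these I place N9 with a charge of -0.03 e at the transition state of the pentafluorophenyl member, C7 with a charge of -0.13 e and N5 with a charge of -0.27 e. I also note N9 with a charge of -0.05 e at the transition state of the 4-chlorophenyl member, C7 with a charge of -0.13 e and N5 with a charge of -0.28 e.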